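`C[O:2][C@@:8]1(CC(F)(F)F)[N:9]=[N:6]1`

Two groups sit on C8, the ring carbon of the reactant `C[O:2][C@@:8]1(CC(F)(F)F)[N:9]=[N:6]1`: a methoxy group, joined through O2, and a trifluoroethyl group, joined through its methylene carbon. O2 carries a methyl group on its other side. The methylene carbon next to C8 bears two hydrogens and links C8 to the trifluoromethyl group, whose carbon holds three fluorine atoms. That group therefore stands one atom away from C8 and is not attached to it directly. C8 itself carries no hydrogen: its four bonds run to O2, to the methylene carbon, to N9 and to N6. The nitrogen atoms N9 and N6 carry no substituent and are joined to each other by a double bond. The ring of the reactant is three-membered, with C8, N9 and N6 as its atoms, and no formal charge is drawn on any atom.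

The reaction as drawn is `C[O:2][C@@:8]1(CC(F)(F)F)[N:9]=[N:6]1>>C[O:2][C:8]CC(F)(F)F.[N:9]#[N:6]`. As drawn, from left to right, this step is a loss of dinitrogen from a diazirine to a carbene.

Two bonds break, C8-N9 and C8-N6, and the ring is gone with them. N9-N6 rises to a triple bond, and the two nitrogen atoms appear as the separate molecule `N#N`, bonded to each other alone. In the other product, `C[O:2][C:8]CC(F)(F)F`, what is new stands at C8, which now bears two substituents and nothing else: O2 and the methylene carbon. O2-C8 is drawn as a single bond on both sides of the arrow. No bond to hydrogen or fluorine is among those that change.

Counted from the reactant at its lowest located minimum: electronic energies, gas phase, geometries from B3LYP-D3(BJ)/def2-SVP throughout. -2.1 kcal/mol: by so much this step's barrier moves from M06-2X/def2-TZVP, 31.7 kcal/mol, to ωB97M-V/def2-TZVP, 29.6 kcal/mol. In its class, 53 steps computed alike, the same change comes to -2.1 kcal/mol in the median and to between -2.4 kcal/mol and -1.8 kcal/mol in eight of ten: this step lies inside that span. For a next step of this class computed alike: add the class's median to the barrier at M06-2X/def2-TZVP and allow for 0.3 kcal/mol: in eight of ten or more of these steps the sum lay that near the barrier at ωB97M-V/def2-TZVP. On this step itself 31.7 kcal/mol with the median added gives 29.6 kcal/mol, 0.0 kcal/mol from the 29.6 kcal/mol at ωB97M-V/def2-TZVP: within that allowance; with nothing added the two barriers lie 2.1 kcal/mol apart; this step is one of the 53 steps counted.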